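Study note on one step: `C[OH:9].[H]/N=[C:1](/C)[CH:6]=C>>C=[CH:6][O:9]C.[H]/N=[CH:1]/C`.

The forecaster thought of a four-center exchange on seeing these structures. Reading the drawing myself: partner A is `C[OH:9]`, which bears H9 and O9, and partner B is `[H]/N=[C:1](/C)[CH:6]=C`, which bears C1 and C6. O9 carries a methyl group and H9. C1 carries the imine nitrogen and a methyl group, and C6 is the inner carbon of the vinyl group. In the drawn step, O9-H9 breaks, C1-C6 breaks, H9-C1 forms and O9-C6 forms. The products are `C=COC` and `[H]/N=C/C`.

The forecaster expected C1, C6, O9 and H9 to sit in one small ring at the saddle point. H9 would have to bridge oxygen and carbon while C1-C6 was still partly loosened. The forecaster reasoned that a ring this small should carry a heavy penalty. It reasoned also that the orbitals involved would be poorly arranged for overlap. The forecaster assumed that the substituents on C1 and the double bond at C6 would help a little but would rescue nothing. The forecaster argued that the two bonds spent would be stronger than the two bonds made. It concluded that the products should lie above the reactants. Because the step should be endothermic, the saddle point would be displaced toward the products. The forecaster pictured C1-C6 as largely broken and O9-C6 as well on the way to formation. The forecaster concluded that a value could be put on the barrier and on both of these distances, and that the transition state should be late.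

Now the calculation, geometry before energy. The reacting atoms do form a ring of four atoms at the transition state, and I go round that ring bond by bond. For C1-C6 the calculation has a C1-C6 distance of 1.48 Å at the reactant end of the path and a C1-C6 distance of 1.99 Å at the transition state. The forecast of 2.10 Å for C1-C6 came out 0.11 Å too long, which counts as a hit. Next round the ring, the new bond O9-C6 comes with an O9-C6 distance of 1.35 Å at the product end of the path and an O9-C6 distance of 1.64 Å at the transition state. The forecast of 1.85 Å for O9-C6 came out 0.21 Å too long. The travelling hydrogen is the remaining question. On the oxygen side the path has an O9-H9 distance of 0.98 Å at the reactant end of the path and an O9-H9 distance of 1.12 Å at the transition state. On the carbon side the optimised structure has an H9-C1 distance of 1.54 Å, and the path closes with an H9-C1 distance of 1.11 Å at the product end of the path.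

Next, what this ring costs. For the energies, what follows is electronic energy at ωB97M-V/def2-TZVP on geometries from B3LYP-D3(BJ)/def2-SVP in the gas phase wherever nothing else is named, with each barrier counted from the separated molecules. The cost splits by partner, and the electronic distortion energy of partner A at B3LYP-D3(BJ)/def2-SVP in the gas phase, 13.0 kcal/mol, is smaller than that of partner B, 65.2 kcal/mol. Written out in full, the 13.0 kcal/mol of electronic energy to distort partner A, the 65.2 kcal/mol of electronic energy to distort partner B and the electronic interaction energy of 12.9 kcal/mol between them add up to the barrier of 91.1 kcal/mol in electronic energy above the separated molecules at B3LYP-D3(BJ)/def2-SVP in the gas phase. The figure to keep for this step is a barrier of 98.0 kcal/mol in electronic energy above the separated molecules at ωB97M-V/def2-TZVP//B3LYP-D3(BJ)/def2-SVP in the gas phase. The blind forecast of 68.0 kcal/mol for the barrier in electronic energy above the separated molecules at ωB97M-V/def2-TZVP//B3LYP-D3(BJ)/def2-SVP in the gas phase came out 30.0 kcal/mol too low. For the step as a whole, the two sides stand apart by a reaction energy of 6.3 kcal/mol in electronic energy between the separate, relaxed molecules of the two sides at ωB97M-V/def2-TZVP//B3LYP-D3(BJ)/def2-SVP in the gas phase.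

Back to the ring, this time for the electrons. For what follows, the bond orders are of Wiberg's kind, in the IAO basis and the charges are IAO charges, at B3LYP-D3(BJ)/def2-SVP. Comparing the two new bonds across the ring, the bond order of O9-C6 at the transition state, 0.66, is larger than that of H9-C1, 0.28. On the remaining two sides of the ring, the bond order of O9-H9 at the transition state, 0.51, and that of C1-C6, 0.46, are about the same. Now the charges, each atom at both points. O9 has a charge of -0.56 e on O9 at the reactant end of the path and a charge of -0.34 e on O9 at the transition state. C6 has a charge of -0.16 e on C6 at the reactant end of the path and a charge of 0.04 e on C6 at the transition state. C1 has a charge of 0.20 e on C1 at the reactant end of the path and a charge of -0.03 e on C1 at the transition state. Partner by partner, partner A has given up 0.21 e of charge at the transition state, and partner B has taken up 0.21 e of charge at the transition state.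

Last comes the progress of each bond, taken on the carbon skeleton and then on the hydrogen. O9-C6 has covered 61% of the way to its product bond order at the transition state, and C1-C6 has covered 57% of the way to its product bond order. O9-H9 has covered 33% of the way to its product bond order, and H9-C1 has covered 30% of the way to its product bond order. Over the ring, the four forming and breaking bonds have made 45% of their change in bond order on average. The path has a single stage. Turning to where this saddle point stands on the path, the blind forecast that the transition state would be late does not hold: the saddle point is central.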